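Let us put on the board what the forecaster could see, and what stayed hidden from it. It had the drawn structures, `C=[N:5][CH2:9][O:4][CH:8]=O>>[O:4]=[CH2:9].C=[N:5][CH:8]=O`, the list of bonds that change, the method and the medium. It had no energy, no distance and no bond order from any calculation.

We read the drawing ourselves. The reactant `C=[N:5][CH2:9][O:4][CH:8]=O` carries a methylene carbon, C9, between the imine nitrogen N5 and the ester oxygen O4. O4 in turn holds the formyl carbon C8. On the product side C9 and O4 leave as `[CH2:9]=[O:4]`, and the formyl group sits on nitrogen in `C=[N:5][CH:8]=O`. So C8-N5 forms, C8-O4 breaks and C9-N5 breaks. The four atoms N5, C9, O4 and C8 are the only ones involved, and at the transition state they close a ring of four.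

Now the forecast. The forecaster pictured the formyl group walking from oxygen to nitrogen while formaldehyde is expelled. It reasoned that the molecule offers no wider ring for this, so the cyclic arrangement should be tight and costly. The forecaster judged the imine nitrogen to be a poor nucleophile. It thought that the leaving oxygen would find its reward only once the new carbonyl group is there. From all this the forecaster expected a costly climb to the saddle point.

On geometry, the forecaster reasoned that nitrogen approaches a carbonyl carbon only gradually, so the new bond should be long though already engaged at the saddle point. The forecaster held that the bond from the formyl carbon to oxygen should be stretched beyond a normal single bond, since it was thought to need a large part of its breaking for formaldehyde to emerge. With the two partial bonds expected to be about equally elongated, the forecaster concluded that the transition state would be central.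

So much for the view from the structures. We turn to the geometry that the calculation gives for the four-membered ring. The saddle point shows 1.56 Å for C8-N5 and 1.92 Å for C8-O4 and 1.51 Å for C9-N5 at the transition state. For scale on the two breaking bonds, the calculation gives a C8-O4 distance of 1.35 Å at the reactant end of the path and a C9-N5 distance of 1.44 Å. For the new bond it gives a C8-N5 distance of 1.41 Å at the product end of the path.

How far has each bond gone? A word on definitions comes here: bond orders are Wiberg bond orders in the IAO basis and charges are IAO charges, at B3LYP-D3(BJ)/def2-SVP. By that count, C8-N5 has made 71% of its change in bond order at the transition state, and C8-O4 has made 66% of its change in bond order. The third bond, the one that releases the methylene carbon from nitrogen, is another matter: C9-N5 has made 16% of its change in bond order. The same shows in the bond orders themselves, where the bond order of C9-N5 at the transition state, 0.86, is larger than that of C8-O4, 0.36. As for the sequence, along the path C9-N5 lags behind C8-N5, and along the path C8-O4 changes before C9-N5. For all that, the path runs in one stage. Over the ring as a whole, the three forming and breaking bonds have made 51% of their change in bond order on average at the transition state.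

The charges tell us where the electrons sit while this happens. On the leaving oxygen the calculation finds a charge of -0.33 e on O4 at the reactant end of the path and then a charge of -0.55 e on O4 at the transition state. On nitrogen it finds a charge of -0.26 e on N5 at the reactant end of the path and then a charge of -0.05 e on N5 at the transition state.

Now we need the height of the saddle point, and with it a convention: energies are given in electronic energy at ωB97M-V/def2-TZVP//B3LYP-D3(BJ)/def2-SVP in the gas phase, unless something else is named, and a barrier is counted from the minimum at the reactant end of the path. For the formyl shift the calculation gives a barrier of 43.5 kcal/mol in electronic energy above the minimum at the reactant end of the path at ωB97M-V/def2-TZVP//B3LYP-D3(BJ)/def2-SVP in the gas phase. Across the whole step it gives a reaction energy of 20.1 kcal/mol in electronic energy between the minima at the two ends of the path at ωB97M-V/def2-TZVP//B3LYP-D3(BJ)/def2-SVP in the gas phase.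

We go through the guesses one at a time. On the height: the blind forecast of 50.0 kcal/mol for the barrier in electronic energy above the minimum at the reactant end of the path at ωB97M-V/def2-TZVP//B3LYP-D3(BJ)/def2-SVP in the gas phase came out 6.5 kcal/mol too high. On the new bond to nitrogen: the blind forecast of 1.90 Å for C8-N5 at the transition state came out 0.34 Å too long. On the bond that lets the oxygen go: the forecast of 1.80 Å for C8-O4 came out 0.12 Å too short, which counts as a hit. On the place of the saddle point along the path: the blind forecast that the transition state would be central holds: the saddle point is central.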